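`F[C:5]1=[C:3](c2ccccc2)[O:1][C:4](=[O:7])[C:2]1=[O:6]>>[O+:7]#[C-:4].F[C:5]([C:3](c1ccccc1)=[O:1])=[C:2]=[O:6]`

`CCOC(=O)[C:5]1=[C:3](c2ccccc2)[O:1][C:4](=[O:7])[C:2]1=[O:6]>>CCOC(=O)[C:5]([C:3](c1ccccc1)=[O:1])=[C:2]=[O:6].[C-:4]#[O+:7]`

Read from left to right, both reactions drawn here are of one class: each is a loss of carbon monoxide from a furan-2,3-dione to an alpha-oxoketene.

The single change between the two structures is the group on C5: a fluorine atom in the fluoro member, an ethoxycarbonyl group, attached through its carbonyl carbon, in the ethoxycarbonyl member. Each reactant is a five-membered ring of one oxygen and four carbons, running O1, C3, C5, C2, C4 and back to O1. C3 carries a phenyl group and is joined to C5 by the ring's carbon-carbon double bond. C2 carries the ketone oxygen O6. C4 carries the carbonyl oxygen O7 and is bonded to the ring oxygen O1, so O1, C4 and O7 make up a cyclic ester link. In both members two bonds break, O1-C4 and C4-C2, and no bond forms between atoms that were separate. The ring opens, and C4 departs with O7 as carbon monoxide, with C4-O7 rising to a triple bond. O1 stays on C3, and O1-C3 rises to a double bond, giving a ketone that bears the phenyl group. C5-C3 drops to a single bond, and C2-C5 rises to a double bond, so C5, C2 and O6 make up the ketene unit. The changed group stands on C5, which is in neither breaking bond and lies next to C2, an atom of the bond C4-C2. That group keeps its place on C5 in the open-chain product, which forms beside carbon monoxide in both members.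

All barriers here are electronic energies from one level, B3LYP-D3(BJ)/def2-SVP; for either member a barrier is the height above the reactant at its lowest located minimum; at 1.0 kcal/mol or less a gap counts as too close to call; the geometries come from the gas phase for both media.

In the gas phase one finds a barrier of 36.3 kcal/mol for the fluoro member and of 31.2 kcal/mol for the ethoxycarbonyl member: the two lie 5.1 kcal/mol apart, and the ethoxycarbonyl member has the lower barrier.

In a conductor-like polarizable continuum model of toluene the calculation gives 38.0 kcal/mol for the fluoro member and 32.1 kcal/mol for the ethoxycarbonyl member: the two lie 5.9 kcal/mol apart, and the ethoxycarbonyl member has the lower barrier.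

The change from the gas phase to the conductor-like model of toluene moves the fluoro member's barrier by +1.7 kcal/mol and the ethoxycarbonyl member's by +0.9 kcal/mol: the gap (the ethoxycarbonyl member's barrier less the fluoro member's) goes from -5.1 kcal/mol to -5.9 kcal/mol and so moves by 0.8 kcal/mol.

Over 345 counted pairs, made of 238 reactions of this class, barriers move by 1.6 kcal/mol in the median, gaps by 0.2 kcal/mol, each taken without its sign; in eight of ten pairs the gap moves by 0.5 kcal/mol at most; 196 of the pairs have a gap that is called in the gas phase: in the conductor-like model of toluene the order is kept in 185 of these, turned round in none and too close to call in 11; this pair is among those counted.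

Should a further pair of this class come up, the gap in the conductor-like model of toluene is usually found within 0.5 kcal/mol of the gap in the gas phase; the barriers themselves move at least twice as far: 1.6 kcal/mol in the median against 0.2 kcal/mol; what is counted is what the change of medium does to a pair's gap, not the error of the continuum model.

Worked on this pair: a move of 0.8 kcal/mol, beyond the allowance of 0.5 kcal/mol; and the order stands: the lower barrier is the ethoxycarbonyl member's in the gas phase and in the conductor-like model of toluene.

How often such an estimate holds was counted on some computed cases of the class; for further cases it may hold less often.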